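Groups at the reacting atoms, read off the drawing `C/[CH:1]=[S+:4]/[O-:9].CC(C)C(=O)[CH:6]=[CH2:8]>>CC(C)C(=O)[C@H:6]1[O:9][S:4][C@H:1](C)[CH2:8]1`: C1 carries a methyl group and one hydrogen, C6 carries one hydrogen and the isobutyryl group through its carbonyl carbon, and C8 is a methylene end with two hydrogens. The step drawn here, read from left to right, is a 1,3-dipolar cycloaddition of a sulfine (a thiocarbonyl oxide) to an alkene.

Note for later, the partners one at a time. The sulfine `C/[CH:1]=[S+:4]/[O-:9]` is a chain of three atoms: C1 double-bonded to S4, S4 singly bonded to O9, with the positive formal charge on S4 and the negative one on O9. The alkene `[CH2:8]=[CH:6]C(=O)C(C)C` is isopropyl vinyl ketone: the carbonyl carbon sits directly on C6, the isopropyl group sits on that carbonyl carbon, and C8 bears nothing but its hydrogens.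

Now the bonds. Two bonds form. C1-C8 forms between the sulfine carbon and the methylene end of the alkene. O9-C6 forms between the sulfine oxygen and the alkene carbon that carries the carbonyl group. C1-S4 drops to a single bond, and C8-C6 drops to a single bond. The link between sulfur and oxygen is drawn single on both sides. At the saddle point the reacting atoms form a ring of five atoms, and the shape there is exo, with the isobutyryl carbonyl group s-cis to the reacting C8-C6 double bond.

The product `CC(C)C(=O)[C@@H:6]1[CH2:8][C@@H:1](C)[S:4][O:9]1` holds one new saturated ring of five atoms, with sulfur and oxygen as neighbours in it. Its formal charges are gone, S4 is a neutral sulfur between C1 and O9, and C1 and C6 are stereocentres as drawn, with the methyl group on C1 and the isobutyryl group on C6 outside the ring.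

Geometries from B3LYP-D3(BJ)/def2-SVP; on them electronic energies in the gas phase, barriers from the separated molecules. Between B3LYP-D3(BJ)/def2-SVP and ωB97M-V/def2-TZVP this step's barrier moves by +11.6 kcal/mol: from 2.1 kcal/mol to 13.7 kcal/mol. Its class, 435 steps computed alike, has a median of +11.7 kcal/mol for that change, with eight of ten from +10.7 kcal/mol to +12.6 kcal/mol: this step lies inside that span. What to allow for on a next step of this class computed alike: 1.0 kcal/mol around the barrier at B3LYP-D3(BJ)/def2-SVP with the class's median added, as in eight of ten or more of these steps. For this step too the sum came within the allowance: 13.8 kcal/mol, 0.1 kcal/mol from its barrier at ωB97M-V/def2-TZVP; with nothing added the two barriers lie 11.6 kcal/mol apart; this step is itself among the 435 steps counted.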